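Let us start with what is drawn. The diene `CO[C:3]1=[CH:9][CH:6]=[CH:1]C1` is a five-membered carbocycle, and C3, one end of its diene unit, carries a methoxy group; the other end, C1, carries only hydrogen and sits next to the ring methylene. The partner `FC(F)(F)[CH:7]=[O:5]` is an aldehyde whose carbonyl carbon C7 bears a trifluoromethyl group. In the product `CO[C@:3]12C[C@H:1]([CH:6]=[CH:9]1)[O:5][C@@H:7]2C(F)(F)F` C3-C7 forms and C1-O5 forms. C3-C9 drops to a single bond, C6-C1 drops to a single bond, C7-O5 drops to a single bond, and C9-C6 rises to a double bond. At the saddle point the reacting atoms form a ring of six atoms, and its shape is endo.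

How high is the barrier, and how does the figure depend on what we choose to call the barrier? We fix a convention before any number goes on the board: barriers are counted from the separated molecules; unless something else is named they are given in electronic energy, in the gas phase, at ωB97M-V/def2-TZVP//B3LYP-D3(BJ)/def2-SVP. With that, the calculation gives a barrier of 13.2 kcal/mol in electronic energy above the separated molecules at ωB97M-V/def2-TZVP//B3LYP-D3(BJ)/def2-SVP in the gas phase.

Now we walk through the kinds of energy. With vibrations in their ground state we have a barrier of 15.2 kcal/mol in electronic energy with zero-point energy above the separated molecules at ωB97M-V/def2-TZVP//B3LYP-D3(BJ)/def2-SVP in the gas phase. Thermal terms lead to a barrier of 14.2 kcal/mol in enthalpy above the separated molecules at ωB97M-V/def2-TZVP//B3LYP-D3(BJ)/def2-SVP in the gas phase. What does the free energy do? We find that going from electronic energy to free energy (harmonic, 1 atm) at B3LYP-D3(BJ)/def2-SVP in the gas phase raises the barrier, counted from the separated molecules, by 16.0 kcal/mol, and on our reference surface this means a barrier of 29.2 kcal/mol in free energy (harmonic, 1 atm) above the separated molecules at ωB97M-V/def2-TZVP//B3LYP-D3(BJ)/def2-SVP in the gas phase.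

The treatment after Grimme lets the entropy of each vibration lie between that of a harmonic oscillator and that of a free rotor, closer to the rotor the softer the vibration, while zero-point energy and enthalpy stay harmonic. Treated this way, the same saddle point has a barrier of 29.5 kcal/mol in free energy (low modes after Grimme, 1 atm) above the separated molecules at ωB97M-V/def2-TZVP//B3LYP-D3(BJ)/def2-SVP in the gas phase. A change of standard state then yields a barrier of 27.6 kcal/mol in free energy (low modes after Grimme, 1 M) above the separated molecules at ωB97M-V/def2-TZVP//B3LYP-D3(BJ)/def2-SVP in the gas phase.

Next, the level of theory: with the saddle point and the minima on both sides kept as optimised at B3LYP-D3(BJ)/def2-SVP, the barrier in electronic energy above the separated molecules in the gas phase comes to 8.4 kcal/mol at B3LYP-D3(BJ)/def2-SVP, 13.9 kcal/mol at ωB97X-D/6-311+G(d,p), 16.5 kcal/mol at ωB97X-D/def2-TZVP and 13.2 kcal/mol at ωB97M-V/def2-TZVP. Against the geometry's own level, in electronic energy in the gas phase, the change from B3LYP-D3(BJ)/def2-SVP to ωB97X-D/6-311+G(d,p)//B3LYP-D3(BJ)/def2-SVP raises the barrier, counted from the separated molecules, by 5.5 kcal/mol. Likewise, in electronic energy in the gas phase, the change from B3LYP-D3(BJ)/def2-SVP to ωB97X-D/def2-TZVP//B3LYP-D3(BJ)/def2-SVP raises the barrier, counted from the separated molecules, by 8.1 kcal/mol.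

And the medium? For acetonitrile, going from the gas phase to the SMD (solvation model based on density) continuum model of acetonitrile at B3LYP-D3(BJ)/def2-SVP, in electronic energy, moves the barrier, counted from the separated molecules, by 0.3 kcal/mol, which counts as about the same. For toluene, going from the gas phase to the SMD (solvation model based on density) continuum model of toluene at B3LYP-D3(BJ)/def2-SVP, in electronic energy, moves the barrier, counted from the separated molecules, by 0.5 kcal/mol, which counts as about the same.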